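The groups at the reacting atoms can be read straight off `FC(F)(F)[C:5]#[CH:6].C[BH:9]C>>C[B:9](C)/[CH:6]=[CH:5]/C(F)(F)F`: C5 of the alkyne bears a trifluoromethyl group, C6 is the terminal carbon with its one hydrogen, and B9 of the borane bears two methyl groups and H9. As drawn, from left to right, this step is a hydroboration of an alkyne by a free monomeric borane, boron and hydrogen adding to one side over four centres. Two bonds form and one breaks. B9-H9 breaks, C6-B9 forms at the terminal carbon, and C5-H9 forms at the carbon with the trifluoromethyl group. C6-C5 goes from a triple bond to a double bond. The product is an alkenyl borane: C6 now bears boron and its own hydrogen, C5 bears the former H9 and the trifluoromethyl group, and boron and the trifluoromethyl group stand trans across the double bond. Geometries from B3LYP-D3(BJ)/def2-SVP; on them electronic energies in the gas phase, barriers from the separated molecules. +1.5 kcal/mol: by so much this step's barrier moves from B3LYP-D3(BJ)/def2-SVP, 2.3 kcal/mol, to ωB97M-V/def2-TZVP, 3.8 kcal/mol. Of its class 67 steps are computed alike: for them that move has a median of +1.5 kcal/mol, and eight of ten lie between +1.0 kcal/mol and +2.9 kcal/mol: this step lies inside that span. What carries over to a next step computed alike is the barrier at B3LYP-D3(BJ)/def2-SVP plus the class's median, with an allowance of 1.4 kcal/mol, as an estimate of the barrier at ωB97M-V/def2-TZVP: of the steps counted, eight of ten or more bear that out. This step's own barriers, 2.3 kcal/mol at B3LYP-D3(BJ)/def2-SVP and 3.8 kcal/mol at ωB97M-V/def2-TZVP, differ by 1.5 kcal/mol; the class's median added gives a sum of 3.8 kcal/mol, 0.0 kcal/mol away: within the allowance. This step is one of the 67 steps counted.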